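Let us put the step on the board and read the groups around its reacting atoms: `C=C/C=C/[c:7]1o[cH:6][cH:3][cH:8]1.NC(=O)[CH:5]=[CH2:9]>>C=C/C=C/[C@@:7]12O[C@@H:6]([CH:3]=[CH:8]1)[CH2:9][C@@H:5]2C(N)=O`.

On the left, C7 belongs to a five-membered ring and carries the dienyl chain; it stands next to the ring oxygen and next to C8. C6 stands on the other side of that oxygen and carries hydrogen, with C3 as its neighbour in the ring. On the partner, C5 carries the carbamoyl group, while C9 is a bare methylene end. We see two bonds form, C7-C5 and C6-C9. C5-C9 drops to a single bond, C7-C8 and C3-C6 each drop to a single bond, and C8-C3 rises to a double bond. In the product, the ring oxygen bridges C7 and C6.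

As drawn, from left to right, this step is a Diels-Alder reaction.

We have the saddle point and the minima on both sides optimised at B3LYP-D3(BJ)/def2-SVP in the gas phase. In the calculation, the reacting atoms at the saddle point form a ring of six atoms. The shape is exo, with the carbamoyl group as the reference group, and that group's carbonyl is s-cis to the C5-C9 double bond. Every other level that we bring in today is a single point on those geometries.

So we have some questions on the board. How high is the barrier at the level of the geometries? How far does the number differ at each of the other levels? Which way does each shift go? And what does each level say of the two sides of the step?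

Let us fix the convention: energies are given in electronic energy at B3LYP-D3(BJ)/def2-SVP in the gas phase and a barrier is counted from the separated molecules, unless something else is named.

We take the basis set alone to begin with.

Going from B3LYP-D3(BJ)/def2-SVP to B3LYP-D3(BJ)/def2-TZVP//B3LYP-D3(BJ)/def2-SVP, in electronic energy in the gas phase, raises the barrier, counted from the separated molecules, by 3.9 kcal/mol.

Two other functionals on the same basis set come next.

Going from B3LYP-D3(BJ)/def2-SVP to PBE0-D3(BJ)/def2-SVP//B3LYP-D3(BJ)/def2-SVP, in electronic energy in the gas phase, lowers the barrier, counted from the separated molecules, by 3.1 kcal/mol.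

Going from B3LYP-D3(BJ)/def2-SVP to ωB97X-D/def2-SVP//B3LYP-D3(BJ)/def2-SVP, in electronic energy in the gas phase, raises the barrier, counted from the separated molecules, by 3.1 kcal/mol.

One level remains, and it differs from the level of the geometries in both functional and basis set.

Going from B3LYP-D3(BJ)/def2-SVP to ωB97X-D/def2-TZVP//B3LYP-D3(BJ)/def2-SVP, in electronic energy in the gas phase, raises the barrier, counted from the separated molecules, by 6.5 kcal/mol.

Those are the shifts, so now we write the barriers themselves beside their levels, in the same order.

With the saddle point and the minima on both sides kept as optimised at B3LYP-D3(BJ)/def2-SVP, the barrier in electronic energy above the separated molecules in the gas phase comes to 13.1 kcal/mol at B3LYP-D3(BJ)/def2-SVP, 17.0 kcal/mol at B3LYP-D3(BJ)/def2-TZVP, 10.0 kcal/mol at PBE0-D3(BJ)/def2-SVP, 16.2 kcal/mol at ωB97X-D/def2-SVP and 19.6 kcal/mol at ωB97X-D/def2-TZVP.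

Now the two sides of the step, product against reactants, level by level.

For the step as a whole, the calculation gives a reaction energy of -6.5 kcal/mol at B3LYP-D3(BJ)/def2-SVP in the gas phase, in electronic energy, between the separate, relaxed molecules of the two sides. Beside it we write a reaction energy of -1.0 kcal/mol at B3LYP-D3(BJ)/def2-TZVP//B3LYP-D3(BJ)/def2-SVP in the gas phase, in electronic energy, between the separate, relaxed molecules of the two sides. Next on the board comes a reaction energy of -15.4 kcal/mol at PBE0-D3(BJ)/def2-SVP//B3LYP-D3(BJ)/def2-SVP in the gas phase, in electronic energy, between the separate, relaxed molecules of the two sides. Then we have a reaction energy of -13.8 kcal/mol at ωB97X-D/def2-SVP//B3LYP-D3(BJ)/def2-SVP in the gas phase, in electronic energy, between the separate, relaxed molecules of the two sides. The fifth entry is a reaction energy of -8.9 kcal/mol at ωB97X-D/def2-TZVP//B3LYP-D3(BJ)/def2-SVP in the gas phase, in electronic energy, between the separate, relaxed molecules of the two sides.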